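How high is the barrier of the step `Clc1cccc([C:8]([O:5][CH2:3][C:9]#[CH:1])=[CH2:2])c1>>Clc1cccc([C:8](=[O:5])[CH2:2][CH:1]=[C:9]=[CH2:3])c1`, and what does its transition state look like?

The forecaster could see the structures, the level and the medium, while it could see no number of the calculation. The structures can be read as follows. In `[CH:1]#[C:9][CH2:3][O:5][C:8](=[CH2:2])c1cccc(Cl)c1`, O5 links C8 to C3. C8 carries the chlorine-bearing aryl ring and a double bond to the terminal methylene carbon C2. C3 is a methylene carbon joined to C9, and C9 is triple-bonded to the terminal carbon C1. The chlorine stands meta to C8 on the aryl ring, outside the reacting atoms. In `[CH2:3]=[C:9]=[CH:1][CH2:2][C:8](=[O:5])c1cccc(Cl)c1`, C8 is a carbonyl carbon that bears the same aryl ring. C2 now links C8 to C1, and C1, C9 and C3 make up the allene. So C2-C1 forms, O5-C3 breaks, C8-O5 rises to a double bond and C2-C8 drops to a single bond. C3-C9 rises to a double bond, and C9-C1 drops from a triple to a double bond. The reacting atoms C2, C8, O5, C3, C9 and C1 form a ring of six atoms at the transition state.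

As drawn, from left to right, this step is a propargyl Claisen-type [3,3]-sigmatropic rearrangement to an allene.

The forecaster reasoned that conjugation of the aryl group with the developing carbonyl at C8 would lower the barrier a little. It thought that the terminal alkyne would be a less willing partner than an alkene. It reasoned too that bending the linear C9 would cost something, though it mistook this for a bend toward the geometry of an allene, whose central carbon is also linear. The forecaster inferred its barrier from the balance of these effects. The forecaster reasoned that the gain from trading an enol ether for a conjugated ketone and an allene would keep the transition state from being late. It expected O5-C3 to be clearly stretched at the transition state. It expected C2-C1 to be still fairly long there. The forecaster concluded that the ring bonds would have come to the middle of their change. It judged that the transition state would be central.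

Two questions then remain: how high the climb is, and how the ring looks at the top. For the energies, what follows is free energy (harmonic, 1 atm) at ωB97M-V/def2-TZVP on geometries from B3LYP-D3(BJ)/def2-SVP in the gas phase wherever nothing else is named, with each barrier counted from the minimum at the reactant end of the path. The calculation gives the step a barrier of 27.3 kcal/mol in free energy (harmonic, 1 atm) above the minimum at the reactant end of the path at ωB97M-V/def2-TZVP//B3LYP-D3(BJ)/def2-SVP in the gas phase. The blind forecast of 29.5 kcal/mol for the barrier in free energy (harmonic, 1 atm) above the minimum at the reactant end of the path at ωB97M-V/def2-TZVP//B3LYP-D3(BJ)/def2-SVP in the gas phase came out 2.2 kcal/mol too high. For the whole step from `C#CCOC(=C)c1cccc(Cl)c1` to `C=C=CCC(=O)c1cccc(Cl)c1`, the result is a -27.2 kcal/mol reaction energy in free energy (harmonic, 1 atm) between the minima at the two ends of the path at ωB97M-V/def2-TZVP//B3LYP-D3(BJ)/def2-SVP in the gas phase.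

Now the geometry. The path runs in one stage, through a saddle point with a single imaginary frequency of 477i cm-1. Of the stretching of the two forming and breaking bonds in the imaginary mode, C2-C1 makes up 69%. The new carbon-carbon bond comes next: the path ends with a C2-C1 distance of 1.52 Å at the product end of the path, and the optimised saddle point has a C2-C1 distance of 2.06 Å at the transition state. The forecast of 2.22 Å for C2-C1 came out 0.16 Å too long. For the carbon-oxygen bond that breaks, the computed path starts from an O5-C3 distance of 1.43 Å at the reactant end of the path and arrives at an O5-C3 distance of 1.64 Å at the transition state. The forecast of 1.95 Å for O5-C3 came out 0.31 Å too long.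

For the electronic picture, the charges are IAO charges and the bond orders are of Wiberg's kind, in the IAO basis, at B3LYP-D3(BJ)/def2-SVP. The two ends of the bond that breaks carry a charge of -0.35 e on O5 at the reactant end of the path and a charge of -0.05 e on C3. At the saddle point the same two atoms carry a charge of -0.38 e on O5 at the transition state and a charge of -0.09 e on C3. Around the ring, the saddle point has C2-C1 with a bond order of 0.41 and O5-C3 with a bond order of 0.66. The ring also holds C8-O5 with a bond order of 1.23 and C3-C9 with a bond order of 1.27. Beside them stand C2-C8 with a bond order of 1.44 and C9-C1 with a bond order of 2.41.

How far have the bonds come by the saddle point? C2-C1 has made 41% of its change in bond order, and O5-C3 has made 30% of its change in bond order. The two forming and breaking bonds have made 35% of their change in bond order on average. The blind forecast that the transition state would be central does not hold: the transition state is early.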